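Which bonds does the step `c1ccc([C:8]#[N+:4][CH2-:3])cc1.CO[CH:2]=[CH2:5]>>CO[C@H:2]1[C:8](c2ccccc2)=[N:4][CH2:3][CH2:5]1` make and break, and between which labelled atoms? As drawn, from left to right, this step is a 1,3-dipolar cycloaddition of a nitrile ylide to an alkene. Two bonds have to be made, C8-C2 and C3-C5, and no bonded pair of atoms comes apart. The ylide `[CH2-:3][N+:4]#[C:8]c1ccccc1` is a chain of three reacting atoms: C8 carries the phenyl ring and is triply bonded to N4, which bears the formal positive charge, and N4 is singly bonded to C3, a methylene carbon with the formal negative charge. In the alkene `[CH2:5]=[CH:2]OC`, C2 carries the methoxy group and one hydrogen, and C5 is the terminal methylene carbon. C2-C5 drops to a single bond. The product `CO[C@@H:2]1[CH2:5][CH2:3][N:4]=[C:8]1c1ccccc1` has a five-membered ring of C2, C8, N4, C3 and C5. The link between C8 and N4 is drawn double there, and both formal charges are gone. The new C8-C2 bond joins the phenyl-bearing carbon to the methoxy-bearing carbon, and C2 is drawn as a stereocentre. C3-C5 closes the ring and joins two methylene carbons.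

Every barrier here is an electronic energy at B3LYP-D3(BJ)/def2-SVP; the geometries are those optimised in the gas phase, and a solvent model enters by single-point energies on them; every barrier is taken from the separated molecules. For this step a barrier of 5.7 kcal/mol in the gas phase stands beside one of 8.0 kcal/mol in a conductor-like polarizable continuum model of acetonitrile, a shift of +2.3 kcal/mol with the change of medium. Among the steps counted for the class, 166 in all, this change of medium moves the barrier by +1.8 kcal/mol in the median; +0.8 kcal/mol to +2.7 kcal/mol covers eight of ten steps; this step, itself counted, lies within that span. Should a further step of the class come up, the barrier in the gas phase plus 1.8 kcal/mol serves as the estimate of the one in the conductor-like model of acetonitrile, the margin being 1.0 kcal/mol, the farthest that the span runs from its median; the margin is on the shift alone, not on how true the continuum model is; at 1.0 kcal/mol the margin is over half of the median's 1.8 kcal/mol: the rule says which way the barrier shifts rather than how far. Carried out on this step, the rule gives 5.7 kcal/mol plus 1.8 kcal/mol, that is 7.5 kcal/mol, beside 8.0 kcal/mol computed in the conductor-like model of acetonitrile; the two lie 0.5 kcal/mol apart, inside the margin; without the 1.8 kcal/mol of the rule the gap is 2.3 kcal/mol.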